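Let us put on the board what the forecaster could see, and what not. It could see the two drawn structures, `C[C:7](C)(/[N:2]=[O+:9]\[NH-:8])[OH:1]` going to `C[C:7](C)=[N:2][O:9][NH:8][OH:1]`, the list of bonds that change, and the setting of the calculation. It could see no energy, no length, no bond order.

We read the drawing ourselves. C7 carries two methyl groups, the hydroxyl oxygen O1 and the nitrogen N2. From N2 the chain runs on to O9, drawn with a positive formal charge, and ends at N8, drawn with a negative one. In the product the hydroxyl group sits on N8. The bond C7-O1 breaks, and N8-O1 forms. As drawn, C7-N2 rises to a double bond, and O9-N2 drops to a single bond. Both formal charges are gone on the product side.

Now the forecaster's argument. The forecaster reasoned that C7 would take on cationic character as its bond to O1 stretches. It expected the two methyl groups and the lone pair on N2 to steady that carbon. The forecaster pictured the anionic N8 as a strong nucleophile that could reach O1 through a cyclic arrangement along the chain. It reasoned that carrying an oxygen between two heavy atoms in this way should be costly, and that partial heterolysis of the carbon-oxygen bond should add to the cost. It thought that the quenching of the charges would work the other way, so it expected a barrier of middling height. For the geometry it expected the breaking bond to be clearly stretched and the forming bond to be somewhat longer still. The forecaster judged that the two distances would be close to balanced, so it guessed a central transition state.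

We go to the optimised saddle point, and we start with the geometry. The new bond comes with N8-O1 at 1.96 Å at the transition state, on its way to N8-O1 at 1.40 Å at the product end of the path. The blind forecast of 2.05 Å for N8-O1 at the transition state came out 0.09 Å too long, which counts as a hit. The bond that leaves the carbon begins with C7-O1 at 1.40 Å at the reactant end of the path, and the saddle point has C7-O1 at 1.71 Å at the transition state. For this second distance, the forecast of 1.95 Å for C7-O1 came out 0.24 Å too long.

How far have the bonds come in electronic terms? A word on definitions: by bond order is meant the Wiberg bond order in the IAO basis, by charge the IAO charge, at B3LYP-D3(BJ)/def2-SVP. The calculation finds a bond order of 0.47 for N8-O1 at the transition state and a bond order of 0.58 for C7-O1. The backbone goes along with a bond order of 1.31 for C7-N2 and a bond order of 0.90 for O9-N2. Counted as progress, N8-O1 stands at 43% of its change in bond order, and C7-O1 stands at 41% of its change in bond order. As for the path as a whole, the path runs in one stage. On the place of the saddle point along it, the blind forecast that the transition state would be central holds: the transition state is central.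

The charges are worth a line on the board. N8 goes from -0.38 e on N8 at the reactant end of the path to -0.06 e on N8 at the transition state. O1 goes from -0.54 e on O1 at the reactant end of the path to -0.48 e on O1 at the transition state.

The energies remain, and we fix the convention before any of them: what follows is electronic energy at ωB97M-V/def2-TZVP on geometries from B3LYP-D3(BJ)/def2-SVP in the gas phase wherever nothing else is named, with each barrier counted from the minimum at the reactant end of the path. Between the two ends we have a reaction energy of -16.1 kcal/mol in electronic energy between the minima at the two ends of the path at ωB97M-V/def2-TZVP//B3LYP-D3(BJ)/def2-SVP in the gas phase. How high is the climb? Across the three functionals, the barrier in electronic energy above the minimum at the reactant end of the path in the gas phase, always with the saddle point and the minima on both sides as optimised at B3LYP-D3(BJ)/def2-SVP, comes to 49.0 kcal/mol at B3LYP-D3(BJ)/def2-SVP, 50.3 kcal/mol at M06-2X/def2-TZVP and 45.7 kcal/mol at ωB97M-V/def2-TZVP. The blind forecast of 28.0 kcal/mol for the barrier in electronic energy above the minimum at the reactant end of the path at ωB97M-V/def2-TZVP//B3LYP-D3(BJ)/def2-SVP in the gas phase came out 17.7 kcal/mol too low.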